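In `C/[N:9]=[NH+:6]\[N-:4]O.[H][H]>>C[NH:9][NH:6][NH:4]O`, the bonds to be made are N4-Ha and N9-Hb, and the bond to be broken is Ha-Hb. N6-N9, drawn as a double bond in the reactant, drops to a single bond. The chain runs from N9, which carries the methyl group, through N6 to N4, which carries the oxygen. The two hydrogen atoms of the dihydrogen molecule end up on the two outer nitrogens of this chain. N6 bears a formal positive charge and N4 a formal negative one, and the product has neither.

At the saddle point the reacting atoms form a ring of five atoms. That structure and the minima on both sides were optimised at B3LYP-D3(BJ)/def2-SVP, and every other level named here is a single point on those geometries. Three questions are open: how high is the barrier at the geometry's own level, what does the dispersion term contribute to it, and what do the remaining levels give?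

Start with the geometry's own level. The level is B3LYP-D3(BJ)/def2-SVP in the gas phase and the energies are given in electronic energy, unless something else is named; a barrier is counted from the separated molecules. For this step the calculation finds a 42.1 kcal/mol barrier in electronic energy above the separated molecules at B3LYP-D3(BJ)/def2-SVP in the gas phase.

What does the dispersion term contribute? Take the term away and the step has a 45.4 kcal/mol barrier in electronic energy above the separated molecules at B3LYP/def2-SVP//B3LYP-D3(BJ)/def2-SVP in the gas phase. At B3LYP-D3(BJ)/def2-SVP, in electronic energy, the D3(BJ) dispersion term lowers the barrier, counted from the separated molecules, by 3.3 kcal/mol.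

What does M06-2X/def2-TZVP give on the same structures? The energies there yield a 47.5 kcal/mol barrier in electronic energy above the separated molecules at M06-2X/def2-TZVP//B3LYP-D3(BJ)/def2-SVP in the gas phase. In electronic energy in the gas phase, the change from B3LYP-D3(BJ)/def2-SVP to M06-2X/def2-TZVP//B3LYP-D3(BJ)/def2-SVP raises the barrier, counted from the separated molecules, by 5.4 kcal/mol.

The remaining single points on these structures come to a 45.2 kcal/mol barrier in electronic energy above the separated molecules at ωB97M-V/def2-TZVP//B3LYP-D3(BJ)/def2-SVP in the gas phase. In electronic energy in the gas phase, the change from B3LYP-D3(BJ)/def2-SVP to ωB97M-V/def2-TZVP//B3LYP-D3(BJ)/def2-SVP raises the barrier, counted from the separated molecules, by 3.1 kcal/mol.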